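A six-membered ring becomes a four-membered one. That was the forecaster's first thought, and the forecaster reasoned from there.

I set the pictures side by side. The reactant is `OC1=[CH:3][NH:4][CH:8]=[N:2]C1`. The product is `[H]/[N:4]=[CH:8]/[N:2]1CC(O)=[CH:3]1`. In the reactant C3 is bonded to N4, and N4 carries a hydrogen. In the product C3 is bonded to N2, and N4 sits outside the ring. Between the two pictures the N4-C3 bond breaks. The C3-N2 bond forms. C8 stands between the two nitrogens on both sides. The reacting atoms C3, N4, C8 and N2 make a ring of four atoms at the saddle point. No bond to hydrogen changes.

Now the forecast. The forecaster pictured a shift of one carbon from one nitrogen to the other over three atoms. It reasoned that a closed-shell transition state would not easily accommodate such a shift, so the barrier should be high on orbital grounds. The forecaster thought that the hydroxyl group next to C3 could stabilise positive character there. It thought that the two nitrogens could share the negative character, so the step should not be forbiddingly polar. The forecaster judged the reactant ring comfortable and expected the small product ring to be costly. It expected that cost to be felt when C3 approaches N2. The transition state should therefore look like the product, in the forecaster's view. The new bond was expected to be fairly short. The old bond was expected to be stretched beyond a normal single bond.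

I turn to the calculation. Geometry comes before anything else. The saddle point shows lengths of 2.09 Å for C3-N2 and 1.95 Å for N4-C3 at the transition state.

How far has each bond changed? I need a definition here: by bond order is meant the Wiberg bond order in the IAO basis, by charge the IAO charge, at B3LYP-D3(BJ)/def2-SVP on the data set's geometries. The calculation gives a C3-N2 bond order of 0.46 at the transition state and an N4-C3 bond order of 0.49. On the share of each: C3-N2 stands at 44% of its change in bond order, and N4-C3 stands at 54% of its change in bond order. On both at once: on average the two forming and breaking bonds stand at 49% of their change in bond order. The two bonds at C8 come next. The calculation gives an N4-C8 bond order of 1.65 and a C8-N2 bond order of 1.32. For the two nitrogens it gives a charge of -0.37 e on N4 and a charge of -0.37 e on N2.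

Now the energies. I fix the convention: the level is B3LYP-D3/TZVP in the gas phase and the energies are given in electronic energy, unless something else is named; a barrier is counted from the reactant as the data set optimised it on its own. The RGD1 data set reports no path followed from this saddle point at a DFT level; it assigned the saddle point to this reaction with a trained classifier; the energies, at B3LYP-D3/TZVP, are the set's own, and the bond orders and charges are ours, at B3LYP-D3(BJ)/def2-SVP on the set's geometries. The calculation gives a 96.9 kcal/mol barrier in electronic energy at B3LYP-D3/TZVP in the gas phase (above the reactant as the data set optimised it on its own). Between the two sides it gives a reaction energy of 34.7 kcal/mol in electronic energy at B3LYP-D3/TZVP in the gas phase (between the molecules of the two sides, each as the data set optimised it on its own). For the way back it gives a 62.1 kcal/mol reverse barrier in electronic energy at B3LYP-D3/TZVP in the gas phase (above the product as the data set optimised it on its own).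

I go item by item. On the forming bond: the blind forecast of 1.95 Å for C3-N2 at the transition state is 0.14 Å shorter than the calculated value and counts as a hit. On the breaking bond: the forecast of 2.05 Å for N4-C3 is 0.10 Å longer than the calculated value and counts as a hit. On the look of the saddle point: the blind forecast that the transition state would be late does not hold: the saddle point is central. On the barrier: the blind forecast of 58.0 kcal/mol for the barrier in electronic energy at B3LYP-D3/TZVP in the gas phase (above the reactant as the data set optimised it on its own) lies 38.9 kcal/mol under the calculated value.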